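Let us begin with what sits on the reacting atoms, and here is the step on the board: `COC(=O)[CH:3]=[N+:6]=[N-:5].Fc1c(F)c(F)c(C[C:2]#[CH:9])c(F)c1F>>COC(=O)[C@@H:3]1[N:6]=[N:5][CH:9]=[C:2]1Cc1c(F)c(F)c(F)c(F)c1F`. C3 carries the ester group and one hydrogen, and it is bonded to N6, with N5 at the end of the diazo group. On the other partner, C9 is the terminal alkyne carbon with its hydrogen. C2 carries a methylene, and that methylene links it to a pentafluorophenyl ring.

As drawn, from left to right, this step is a 1,3-dipolar cycloaddition of a diazo compound to an alkyne.

Reading across the arrow, we see that C3-C2 and N5-C9 are the two new bonds. C3-N6 drops to a single bond, and C2-C9 drops to a double bond. In the product we can walk round a ring of five atoms: C3, N6, N5, C9 and C2. The transition state we are looking at is the one with the ester carbonyl group s-trans to the reacting C3-N6 double bond.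

How hard should this be? The forecaster reasoned that the ester group should lower the filled orbital of the diazo compound and slow the step. The forecaster judged the alkyne to be unactivated because the methylene insulates the ring. A stiff triple bond should also be a poor partner. The forecaster expected a barrier above those of activated partners. The forecaster reasoned that two pi bonds traded for two sigma bonds should make the step strongly exothermic.

Before any energy goes on the board, we fix the convention: unless something else is named, an energy here is an electronic energy at ωB97M-V/def2-TZVP on geometries from B3LYP-D3(BJ)/def2-SVP in the gas phase and a barrier is counted from the separated molecules. The calculation gives a barrier of 18.8 kcal/mol at ωB97M-V/def2-TZVP//B3LYP-D3(BJ)/def2-SVP in the gas phase, in electronic energy, above the separated molecules. The blind forecast of 24.5 kcal/mol for the barrier in electronic energy above the separated molecules at ωB97M-V/def2-TZVP//B3LYP-D3(BJ)/def2-SVP in the gas phase proved 5.7 kcal/mol too high.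

Now we keep the structures and change the method. One set of structures, the saddle point and the minima on both sides as optimised at B3LYP-D3(BJ)/def2-SVP, gives a barrier in electronic energy above the separated molecules in the gas phase of 12.1 kcal/mol at B3LYP-D3(BJ)/def2-SVP, 18.3 kcal/mol at B3LYP-D3(BJ)/def2-TZVP, 18.1 kcal/mol at M06-2X/6-311+G(d,p), 19.3 kcal/mol at ωB97X-D/6-311+G(d,p) and 18.8 kcal/mol at ωB97M-V/def2-TZVP. Let us write each entry beside the geometry's own level, starting here: set against B3LYP-D3(BJ)/def2-SVP, B3LYP-D3(BJ)/def2-TZVP//B3LYP-D3(BJ)/def2-SVP raises the barrier, counted from the separated molecules, by 6.2 kcal/mol; both barriers are in electronic energy in the gas phase. The second entry goes underneath: set against B3LYP-D3(BJ)/def2-SVP, M06-2X/6-311+G(d,p)//B3LYP-D3(BJ)/def2-SVP raises the barrier, counted from the separated molecules, by 6.0 kcal/mol; both barriers are in electronic energy in the gas phase. Then comes the third: set against B3LYP-D3(BJ)/def2-SVP, ωB97X-D/6-311+G(d,p)//B3LYP-D3(BJ)/def2-SVP raises the barrier, counted from the separated molecules, by 7.2 kcal/mol; both barriers are in electronic energy in the gas phase.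

Continuum solvent comes last on our board, and we take the first solvent with its two models: the barrier, counted from the separated molecules, rises by 2.9 kcal/mol on the way from the gas phase into a conductor-like polarizable continuum model of acetonitrile, at B3LYP-D3(BJ)/def2-SVP, in electronic energy, and the barrier, counted from the separated molecules, rises by 2.3 kcal/mol on the way from the gas phase into the SMD (solvation model based on density) continuum model of acetonitrile, at B3LYP-D3(BJ)/def2-SVP, in electronic energy. The second solvent goes beside it: the barrier, counted from the separated molecules, rises by 1.7 kcal/mol on the way from the gas phase into a conductor-like polarizable continuum model of toluene, at B3LYP-D3(BJ)/def2-SVP, in electronic energy, and the barrier, counted from the separated molecules, rises by 1.9 kcal/mol on the way from the gas phase into the SMD (solvation model based on density) continuum model of toluene, at B3LYP-D3(BJ)/def2-SVP, in electronic energy.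

Where does the step lead? The path shows a reaction energy of -38.9 kcal/mol at B3LYP-D3(BJ)/def2-SVP in the gas phase, in electronic energy, between the minima at the two ends of the path. It also shows a reaction energy of -42.6 kcal/mol at ωB97M-V/def2-TZVP//B3LYP-D3(BJ)/def2-SVP in the gas phase, in electronic energy, between the minima at the two ends of the path. We also note a reaction energy of -50.5 kcal/mol at ωB97M-V/def2-TZVP//B3LYP-D3(BJ)/def2-SVP in the gas phase, in electronic energy, between the separate, relaxed molecules of the two sides. The blind forecast of -44.0 kcal/mol for the reaction energy in electronic energy between the separate, relaxed molecules of the two sides at ωB97M-V/def2-TZVP//B3LYP-D3(BJ)/def2-SVP in the gas phase proved 6.5 kcal/mol too high.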